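What changes between the reacting atoms in this step, and how high is its barrier? In `CO[B:7](OC)[CH2:8][C:1](c1ccc([N+](=O)[O-])cc1)=[O:9]>>CO[B:7](OC)[O:9][C:1](c1ccc([N+](=O)[O-])cc1)=[CH2:8]`, the boron atom B7 carries two methoxy groups and is bonded to the methylene carbon C8, which bears two hydrogens. C8 is bonded in turn to the carbonyl carbon C1, and C1 carries the double-bonded oxygen O9 and a benzene ring with a nitro group para to the ring carbon attached to C1. As drawn, from left to right, this step is a 1,3-shift of boron from carbon to oxygen in an alpha-boryl ketone.

The reactant is a neutral molecule with three-coordinate boron: the two methoxy oxygens and C8 are the three neighbours of B7. O9 has C1 as its one neighbour, so B7 and O9 are unbonded in the drawn reactant and stand at the two ends of the chain B7, C8, C1, O9. The formal charges of the drawing sit in the nitro group alone, plus on nitrogen and minus on one oxygen. Reactant and product are isomers, with the same atoms, and no hydrogen changes its place. Four bonds change, all among B7, C8, C1 and O9. The new bond is B7-O9, and B7-C8 breaks. C8-C1 rises to a double bond, and C1-O9 drops to a single bond. In the product B7 bears three oxygens, the two of the methoxy groups and O9, and O9 bridges B7 and C1. C8 is now a terminal methylene carbon with its two hydrogens, double-bonded to C1, which keeps the nitro-bearing ring.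

Both barriers are electronic energies in the gas phase, counted from the reactant at its lowest located minimum, on geometries from B3LYP-D3(BJ)/def2-SVP. Between B3LYP-D3(BJ)/def2-SVP and B3LYP-D3(BJ)/def2-TZVP this step's barrier moves by +0.8 kcal/mol: from 30.0 kcal/mol to 30.8 kcal/mol. The class's own record, 50 steps computed alike: a median move of +1.4 kcal/mol, eight of ten from +0.7 kcal/mol to +1.7 kcal/mol: this step lies inside that span. For a next step of this class computed alike: add the class's median to the barrier at B3LYP-D3(BJ)/def2-SVP and allow for 0.7 kcal/mol: in eight of ten or more of these steps the sum lay that near the barrier at B3LYP-D3(BJ)/def2-TZVP. This step's own sum, 31.4 kcal/mol, misses its barrier at B3LYP-D3(BJ)/def2-TZVP by 0.6 kcal/mol: within the allowance; taken as it is, the barrier at B3LYP-D3(BJ)/def2-SVP misses that at B3LYP-D3(BJ)/def2-TZVP by 0.8 kcal/mol; this step is one of the 50 steps counted.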